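At the reactant end of the path every bond stands as drawn on the left of this scheme: `N#Cc1ccc([N:5]=[N+:3]=[N-:8])cc1.O=C(C(F)(F)F)[CH:2]=[CH2:4]>>N#Cc1ccc([N:5]2[N:3]=[N:8][C@@H:2](C(=O)C(F)(F)F)[CH2:4]2)cc1`.

On the left, N5 is the azide nitrogen bonded to the benzene ring, N3 is the central nitrogen with the formal positive charge, and N8 is the terminal nitrogen with the formal negative charge. The ring also bears a cyano group, para to N5. In the second molecule C4 is the methylene end of the alkene and C2 is the carbon that carries the carbonyl group, whose carbon in turn bears a trifluoromethyl group.

As drawn, from left to right, this step is a 1,3-dipolar cycloaddition of an azide to an alkene.

Two bonds form, N5-C4 and N8-C2. The drawn product holds a five-membered ring. Its members are N5, N3, N8, C2 and C4. N5-N3 drops to a single bond, and C4-C2 drops to a single bond. N3 keeps both its nitrogen neighbours, and the drawn product carries no formal charges on these atoms. C2 ends up with a hydrogen, the carbonyl group, C4 and N8 around it.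

Two conventions come in here. Bond orders are Wiberg bond orders in the IAO basis and charges are IAO charges. Unless something else is named, an energy here is an electronic energy at B3LYP-D3(BJ)/def2-SVP in the gas phase and a barrier is counted from the complex of the two partners.

Where does the transition state lie? 47% of the stretch of the path in which the bonds change lies before the transition state.

The atoms to look at there are N5, C4, N8 and C2. 47% into the stretch of the path in which the bonds change, the electronic energy at B3LYP-D3(BJ)/def2-SVP in the gas phase stands at 16.2 kcal/mol above the complex of the two partners; N5-C4 is 2.02 Å long (bond order 0.40), N8-C2 is 2.27 Å long (0.29). The reacting atoms form a ring of five atoms at the transition state. The shape is s-cis: the carbonyl group on C2 has its oxygen on the same side of its bond to C2 as the double bond C4-C2.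

How high is the barrier? The calculation gives a barrier of 16.2 kcal/mol at B3LYP-D3(BJ)/def2-SVP in the gas phase, in electronic energy, above the complex of the two partners. Beside it stands a barrier of 19.8 kcal/mol at ωB97M-V/def2-TZVP//B3LYP-D3(BJ)/def2-SVP in the gas phase, in electronic energy, above the complex of the two partners.

How far have N5-C4 and N8-C2 come at the transition state? At the transition state the two forming bonds stand, on average, at 36% of their change in bond order; under 40% counts as early and over 60% as late, so it is early; the per cent of the stretch measures something else, the place on the way. Along the path the bonds change in one stage.

What do N5-C4 and N8-C2 look like close to the far side of the stretch? 96% into the stretch of the path in which the bonds change, the electronic energy at B3LYP-D3(BJ)/def2-SVP in the gas phase stands at 10.8 kcal/mol below the complex of the two partners; N5-C4 is 1.51 Å long (bond order 0.93), N8-C2 is 1.66 Å long (0.86). The path goes on beyond the point at 96% of that stretch: the energy there is still 7.4 kcal/mol above the minimum at the product end of the path. The step has a reaction energy of -18.2 kcal/mol at B3LYP-D3(BJ)/def2-SVP in the gas phase, in electronic energy, between the minima at the two ends of the path.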